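What sits on the reacting atoms of `CS[c:2]1o[cH:9][cH:4][cH:3]1.FC[CH:7]=[O:5]>>CS[C@@:2]12O[C@@H:9]([CH:4]=[CH:3]1)[O:5][C@H:7]2CF`? In the five-membered ring, C2 carries a methylthio group and is bonded to the ring oxygen, while C9, on the other side of that oxygen, carries a hydrogen. In the second molecule, C7 carries a fluoromethyl group and a hydrogen and is double bonded to O5. The new bonds C2-C7 and C9-O5 form. C3-C4 rises to a double bond, C2-C3 drops to a single bond, C4-C9 drops to a single bond and C7-O5 drops to a single bond.

The step drawn here, read from left to right, is a hetero-Diels-Alder reaction of a diene with a heterodienophile.

What should this cost? The forecaster reasoned that the sulfur group should raise the filled frontier orbital of the furan, and that the fluoromethyl group should lower the empty orbital of the carbonyl. It reasoned that joining C2 to C7 would be a poor match because C9 should be the more nucleophilic end. The forecaster argued that a carbonyl should be a poor partner for a carbon diene without a Lewis acid. It expected the two new sigma bonds to outweigh the lost stabilisation of the furan ring and the carbonyl pi bond by a slight margin.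

Those are arguments, so what has to be known is the height of the saddle point. In the calculation the reacting atoms form a ring of six atoms at the endo transition state. For what follows, here the level is ωB97M-V/def2-TZVP//B3LYP-D3(BJ)/def2-SVP in the gas phase, energies are told in electronic energy and a barrier is measured from the separated molecules, save where something else is named. The calculation finds a 22.5 kcal/mol barrier in electronic energy above the separated molecules at ωB97M-V/def2-TZVP//B3LYP-D3(BJ)/def2-SVP in the gas phase. The blind forecast of 27.0 kcal/mol for the barrier in electronic energy above the separated molecules at ωB97M-V/def2-TZVP//B3LYP-D3(BJ)/def2-SVP in the gas phase proved 4.5 kcal/mol too high.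

Is a bare electronic energy the right quantity to quote? With zero-point energy included comes a 24.8 kcal/mol barrier in electronic energy with zero-point energy above the separated molecules at ωB97M-V/def2-TZVP//B3LYP-D3(BJ)/def2-SVP in the gas phase. Next stands a 23.6 kcal/mol barrier in enthalpy above the separated molecules at ωB97M-V/def2-TZVP//B3LYP-D3(BJ)/def2-SVP in the gas phase. The harmonic treatment yields a 38.8 kcal/mol barrier in free energy (harmonic, 1 atm) above the separated molecules at ωB97M-V/def2-TZVP//B3LYP-D3(BJ)/def2-SVP in the gas phase. With the low modes treated after Grimme, the value is a 38.8 kcal/mol barrier in free energy (low modes after Grimme, 1 atm) above the separated molecules at ωB97M-V/def2-TZVP//B3LYP-D3(BJ)/def2-SVP in the gas phase. The standard state of a free energy names the pressure or concentration at which every dissolved species is reckoned. On the concentration scale appears a 36.9 kcal/mol barrier in free energy (low modes after Grimme, 1 M) above the separated molecules at ωB97M-V/def2-TZVP//B3LYP-D3(BJ)/def2-SVP in the gas phase.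

And from where should the count begin? The two partners also form a complex, and that zero carries a 28.4 kcal/mol barrier in electronic energy above the complex of the two partners at ωB97M-V/def2-TZVP//B3LYP-D3(BJ)/def2-SVP in the gas phase. In free energy the same zero carries a 31.4 kcal/mol barrier in free energy (low modes after Grimme, 1 atm) above the complex of the two partners at ωB97M-V/def2-TZVP//B3LYP-D3(BJ)/def2-SVP in the gas phase. How far apart do the two zeros lie? Counted from the complex of the two partners the barrier in electronic energy at B3LYP-D3(BJ)/def2-SVP in the gas phase is 9.2 kcal/mol higher than counted from the separated molecules. Keep basis-set superposition in mind: with a double-zeta basis, partners that sit close use each other's basis functions, so the complex and the saddle point both come out a few kcal/mol too low relative to the separated molecules.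

Where does the step lead? The two sides show a reaction energy of -1.4 kcal/mol in electronic energy between the separate, relaxed molecules of the two sides at ωB97M-V/def2-TZVP//B3LYP-D3(BJ)/def2-SVP in the gas phase. The blind forecast of -4.0 kcal/mol for the reaction energy in electronic energy between the separate, relaxed molecules of the two sides at ωB97M-V/def2-TZVP//B3LYP-D3(BJ)/def2-SVP in the gas phase proved 2.6 kcal/mol too low. The path has a reaction energy of 7.3 kcal/mol in electronic energy between the minima at the two ends of the path at ωB97M-V/def2-TZVP//B3LYP-D3(BJ)/def2-SVP in the gas phase. The path also has a reaction energy of 13.0 kcal/mol in electronic energy between the minima at the two ends of the path at B3LYP-D3(BJ)/def2-SVP in the gas phase.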